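The forecaster could see the two structures, the bonds that change, the level and the medium. The numbers of the calculation were hidden from it. The step as drawn is `c1cc(C2CCC2)c[n:5]c1.C[C:9](=[O:4])[O:8][OH:1]>>c1cc(C2CCC2)c[n+:5]([O-:1])c1.C[C:9]([OH:4])=[O:8]`. As drawn, from left to right, this step is an oxidation of a pyridine at nitrogen to its N-oxide by a peracid. Partner A is `c1c[n:5]cc(C2CCC2)c1`, which bears N5, and partner B is `C[C:9](=[O:4])[O:8][OH:1]`, which bears O1, H1, O4, O8 and C9.

The six-membered ring of partner A holds N5, and one ring carbon stands between N5 and the carbon that bears the four-membered ring. In partner B, H1 sits on O1, O1 is joined to O8, O8 is joined to C9, and C9 carries O4 through a double bond and also a methyl group. As drawn, N5-O1 and H1-O4 are the new bonds, and O1-H1 and O1-O8 break. O8-C9 rises to a double bond, and C9-O4 drops to a single bond. In the product, N5 carries a formal plus charge and O1 a formal minus charge.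

The forecaster expected the lone pair on N5 to attack O1 in a single concerted event. It expected O1-O8 to break in that same event and H1 to slide over to O4. The forecaster thought the cyclobutyl ring would raise the energy of the lone pair slightly and make the attack a little easier. It judged that nothing at N5 would obstruct the approach of O1. The forecaster reasoned that the barrier would come mainly from stretching O1-O8 while N5-O1 was only partly formed. It expected a further charge in free energy for bringing two molecules together. The forecaster guessed a value for the barrier from these costs. N5-O1 should stand beyond a normal single bond at the transition state yet in clear bonding contact. H1 should still sit closer to O1 than to O4. The forecaster reasoned that bond making and bond breaking would be equally far along, and it concluded that the transition state would be central.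

Now for the calculation itself. What follows is free energy (harmonic, 1 M) at ωB97M-V/def2-TZVP on geometries from B3LYP-D3(BJ)/def2-SVP in the gas phase, with each barrier counted from the separated molecules, wherever nothing else is named. The saddle point has a single imaginary frequency of 396i cm-1, and the path runs in one stage.

How high is the climb? Start with the cost of bending each partner into its shape at the saddle point: the 1.6 kcal/mol of electronic energy to distort partner A, the 31.7 kcal/mol of electronic energy to distort partner B and the electronic interaction energy of -21.8 kcal/mol between them add up to the barrier of 11.5 kcal/mol in electronic energy above the separated molecules at B3LYP-D3(BJ)/def2-SVP in the gas phase. The choice of functional and basis set comes in next. On the geometries optimised at B3LYP-D3(BJ)/def2-SVP, the saddle point's and those of the minima on both sides, the barrier in free energy (harmonic, 1 M) above the separated molecules in the gas phase comes to 20.1 kcal/mol at B3LYP-D3(BJ)/def2-SVP, 22.7 kcal/mol at B3LYP/6-31G(d), 19.8 kcal/mol at B3LYP-D3(BJ)/6-31G(d), 23.7 kcal/mol at PBE0-D3(BJ)/def2-SVP and 30.6 kcal/mol at ωB97M-V/def2-TZVP. The blind forecast of 26.0 kcal/mol for the barrier in free energy (harmonic, 1 M) above the separated molecules at ωB97M-V/def2-TZVP//B3LYP-D3(BJ)/def2-SVP in the gas phase lies 4.6 kcal/mol under the calculated value. Over the whole step the calculation has a -21.2 kcal/mol reaction energy in free energy (harmonic, 1 M) between the separate, relaxed molecules of the two sides at ωB97M-V/def2-TZVP//B3LYP-D3(BJ)/def2-SVP in the gas phase.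

On to the geometry, beginning with the contact between nitrogen and oxygen. The product end of the path has N5-O1 measuring 1.29 Å at the product end of the path, and the saddle point has N5-O1 measuring 1.82 Å at the transition state. The forecast of 1.95 Å for N5-O1 is 0.13 Å longer than the calculated value and counts as a hit.

The hydrogen and its new partner are the second length to check. Here the product end of the path has H1-O4 measuring 1.01 Å at the product end of the path, and the saddle point has H1-O4 measuring 1.60 Å at the transition state. The forecast of 1.50 Å for H1-O4 is 0.10 Å shorter than the calculated value and counts as a hit.

Then the two bonds that break. The reactant end of the path has O1-O8 measuring 1.43 Å at the reactant end of the path, and the saddle point has O1-O8 measuring 1.88 Å at the transition state. For the hydrogen's old bond, the reactant end of the path has O1-H1 measuring 1.01 Å at the reactant end of the path, and the saddle point has O1-H1 measuring 1.01 Å at the transition state. In the motion across the saddle point, O1-O8 makes up 48% of the stretching of the four forming and breaking bonds in the imaginary mode, and N5-O1 makes up 44% of the stretching of the four forming and breaking bonds in the imaginary mode.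

Which way does charge move between the partners? By bond order is meant the Wiberg bond order in the IAO basis, by charge the IAO charge, at B3LYP-D3(BJ)/def2-SVP. The gap from the HOMO of partner A to the LUMO of partner B at B3LYP-D3(BJ)/def2-SVP, 6.4 eV, is smaller than the gap from the HOMO of partner B to the LUMO of partner A at B3LYP-D3(BJ)/def2-SVP, 7.0 eV. In the calculation, partner A has given up 0.43 e of charge at the transition state, and partner B has taken up 0.43 e of charge at the transition state. The nitrogen shows this directly, with the reactant end of the path at N5 with a charge of -0.24 e at the reactant end of the path and the saddle point at N5 with a charge of -0.03 e at the transition state. On the peracid side, the reactant end of the path has O8 with a charge of -0.18 e at the reactant end of the path, and the saddle point has O8 with a charge of -0.39 e at the transition state.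

That leaves the question of how far each bond has come at the saddle point. N5-O1 stands at 36% of its change in bond order, and H1-O4 stands at 24% of its change in bond order. O1-H1 stands at 1% of its change in bond order, and O1-O8 stands at 53% of its change in bond order. On average the four forming and breaking bonds stand at 29% of their change in bond order. The blind forecast that the transition state would be central does not hold: this is an early transition state.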